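Let us start with the ring of atoms in which the bonds change. Take the reactant `CC(C)C/[CH:9]=[CH:6]/[CH2:2][O:1][C:3](C)=[CH2:7]` and walk along its chain with me: C7, C3, O1, C2, C6, C9. That is six atoms in a row, and when the two ends meet they make a ring of six atoms. In the calculation the transition state has this ring in the boat shape.

What has to happen inside that ring? Compare the reactant with the product `CC(C)C[C@@H:9]([CH2:7][C:3](C)=[O:1])[CH:6]=[CH2:2]`. C7-C9 forms. O1-C2 breaks. The other four bonds of the ring trade places as drawn. C3-O1 rises to a double bond. C2-C6 rises to a double bond. C7-C3 drops to a single bond. C6-C9 drops to a single bond. C9, which bears the isobutyl group, becomes a stereocentre. C3 keeps its methyl group and ends up as the carbon of a ketone.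

So you have one new bond and one lost bond, on opposite sides of the ring. That leaves you with questions. Does the carbon-oxygen bond go while the carbon-carbon bond comes, or does one of them run ahead? Where on the path does the transition state lie? How high is the climb?

Two conventions, and then we walk. For every statement on how far a bond has come, the bond orders are of Wiberg's kind, in the IAO basis. For the heights, energies are given in electronic energy at B3LYP-D3(BJ)/def2-SVP in the gas phase, unless something else is named, and a barrier is counted from the minimum at the reactant end of the path.

Where is the top? In the calculation, the transition state lies at 41% of the stretch of the path in which the bonds change. For the height, this path has a 29.3 kcal/mol barrier in electronic energy above the minimum at the reactant end of the path at B3LYP-D3(BJ)/def2-SVP in the gas phase. On the same geometries, the second level yields a 35.3 kcal/mol barrier in electronic energy above the minimum at the reactant end of the path at ωB97M-V/def2-TZVP//B3LYP-D3(BJ)/def2-SVP in the gas phase.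

Now stop a few steps beyond the top and look at the two ends of the ring. How long is each of the two bonds there, and what order does each carry? Here is the answer: 49% into the stretch of the path in which the bonds change, the electronic energy at B3LYP-D3(BJ)/def2-SVP in the gas phase stands at 28.6 kcal/mol above the minimum at the reactant end of the path; C7-C9 is 2.33 Å long (bond order 0.40), O1-C2 is 2.07 Å long (0.28). Hold the two bond orders side by side and judge them for yourself.

Which of the two bonds moves ahead of the other, then? As for the sequence, along the path O1-C2 changes before C7-C9. You can pin it to places on the path: O1-C2 is half changed at 36% of the stretch of the path in which the bonds change, and C7-C9 is half changed at 56% of that stretch.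

What is there to look at next? Go on toward the product end and ask the same two things again. What remains between O1 and C2? How close have C7 and C9 come to an ordinary single bond between two carbon atoms? Keep an eye on the energy there as well. At this stop near the product end, 96% into the stretch of the path in which the bonds change, the electronic energy at B3LYP-D3(BJ)/def2-SVP in the gas phase stands at 3.0 kcal/mol above the minimum at the reactant end of the path; C7-C9 is 1.72 Å long (bond order 0.89), O1-C2 is 2.47 Å long (0.03).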